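The drawing `C[C:10]1=[CH:2][CH2:4][CH:5]=[C:3](c2cccc(F)c2)[CH2:9]1>>C[c:10]1[cH:2][cH:4][cH:5][c:3](-c2cccc(F)c2)[cH:9]1.[H][H]` puts a methyl group on C10 and a meta-fluorophenyl group on C3, and both of these substituted carbons are bonded to C9, one of the two methylene carbons of the ring.

The step drawn here, read from left to right, is a loss of dihydrogen from a cyclohexa-1,4-diene to an arene.

The ring of the diene has six carbons, in the sequence C10, C2, C4, C5, C3, C9, with C9 bonded back to C10. Its two double bonds are C2-C10 and C3-C5. Each methylene carbon is joined to one end of both double bonds: C4 to C2 and C5, C9 to C10 and C3. C4 carries H4 and a second hydrogen, and its ring neighbours C2 and C5 each carry one hydrogen and no other group. C9 carries H9 and a second hydrogen, and its ring neighbours are the two carbons with substituents. The fluorine stands meta to the bond that joins the aryl ring to C3.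

H4-C4 breaks and C9-H9 breaks, one hydrogen leaving each methylene carbon, and H4-H9 forms. C4-C2, C4-C5, C10-C9 and C9-C3, all single bonds in the diene, gain double-bond character. C2-C10 and C3-C5 give up part of theirs. No bond of the methyl group or of the meta-fluorophenyl group changes, and both groups stay on the carbons that bear them in the diene. New in the products are the arene ring, in which C4 and C9 each bear one hydrogen, and a molecule of dihydrogen made of H4 and H9.

Both barriers count from the reactant at its lowest located minimum, at B3LYP-D3(BJ)/def2-SVP in the gas phase, with geometries and harmonic frequencies of that level; in this class one molecule passes through the saddle point. Zero-point energy is what a molecule's vibrations keep at absolute zero; a barrier takes in its change from starting point to saddle point. This reaction's barrier: 46.3 kcal/mol in electronic energy, 41.6 kcal/mol with zero-point energy; the correction is -4.7 kcal/mol. Four in five of 74 counted reactions of the class show a correction from -5.0 kcal/mol to -4.4 kcal/mol, median -4.6 kcal/mol. Among these reactions a correction of -4.6 kcal/mol brought the electronic barrier to the one with zero-point energy, within a margin of 0.4 kcal/mol, in at least four cases in five. What the median correction gives here, 41.7 kcal/mol, misses the computed 41.6 kcal/mol by 0.1 kcal/mol: inside the margin.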